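`CC(C)(Cl)[C:5]#[CH:3].C[S:6][OH:9]`

What bonds change, and between which atoms, when this terminal alkyne takes up this sulfenic acid? The alkyne carbon C5 bears a carbon that holds chlorine and two methyl groups, and C3 bears one hydrogen; in the acid, S6 bears a methyl group and O9, and O9 bears H9. The reaction as drawn is `CC(C)(Cl)[C:5]#[CH:3].C[S:6][OH:9]>>CC(C)(Cl)/[CH:5]=[CH:3]/[S@:6](C)=[O:9]`. As drawn, from left to right, this step is a syn addition of a sulfenic acid to an alkyne over five centres, giving the vinyl sulfoxide. The hydrogen H9 passes from O9 to C5: O9-H9 breaks and C5-H9 forms. The new bond C3-S6 forms at the other alkyne carbon. In the product S6 carries C3, its methyl group and O9, drawn as a sulfoxide oxygen, and S6 is a stereocentre. C5-C3, a triple bond in the alkyne, is drawn double in the product, with one hydrogen on each of its carbons; S6 and the chlorine-bearing carbon stand trans across it. The level is B3LYP-D3(BJ)/def2-SVP throughout, and the kind of energy is electronic; nothing was optimised in a solvent model: the gas-phase geometries are kept, and the energy in such a model is computed on them as they are; every barrier is taken from the separated molecules. For this step a barrier of 6.8 kcal/mol in the gas phase stands beside one of 8.2 kcal/mol in a conductor-like polarizable continuum model of toluene: the change of medium shifts the barrier by +1.4 kcal/mol. In the class as counted, 338 steps, the shift of the barrier has +1.8 kcal/mol as its median and +1.4 kcal/mol to +2.1 kcal/mol as the span of eight in ten; this step belongs to those counted and lies at the lower edge of that span. For a further step that belongs to this class, the class's rule gives that step's barrier in the conductor-like model of toluene as the one in the gas phase plus 1.8 kcal/mol; the margin that goes with the estimate is 0.4 kcal/mol, the farthest that the span runs from its median; such a margin leaves the continuum model's own error aside. On the present step 6.8 kcal/mol plus 1.8 kcal/mol comes out at 8.6 kcal/mol; the barrier computed in the conductor-like model of toluene is 8.2 kcal/mol, and that leaves 0.4 kcal/mol, inside the margin; without the 1.8 kcal/mol of the rule the gap is 1.4 kcal/mol.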